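`C=C/[CH:4]=[N+:8](/C)[O-:3].CO[C:5]#[CH:9]>>C=C[C@H:4]1[N:8](C)[O:3][C:5](OC)=[CH:9]1`

`C=C/[CH:4]=[N+:8](/C)[O-:3].CCO[C:5]#[CH:9]>>C=C[C@@H:4]1[N:8](C)[O:3][C:5](OCC)=[CH:9]1`

Taken from left to right as drawn, each of the two reactions is a 1,3-dipolar cycloaddition of a nitrone to an alkyne.

Apart from the opposite configurations drawn at C4 in the products, an arbitrary choice since each reaction gives both enantiomers, the one change between the two drawings is the group on C5: the methoxy member has a methoxy group there, the ethoxy member an ethoxy group. On the left-hand side of each stand two separate molecules. One is the same nitrone in both members, with a vinyl group on C4, a methyl group on N8 and O3 attached to N8; C4 and N8 are joined by a double bond, N8 carries a positive formal charge and O3 a negative one. The other is a terminal alkyne, C5 triply bonded to C9, with a hydrogen on C9 and the alkoxy group on C5. On the right-hand side stands one molecule, a five-membered ring of C4, N8, O3, C5 and C9. The drawing for both members has two new bonds, C4-C9 and O3-C5. C4-N8 drops to a single bond, C9-C5 drops from a triple to a double bond, and the formal charges on N8 and O3 are gone. The changed group sits directly on one of the atoms whose bonds change: on the left its oxygen is bonded to the alkyne carbon C5, and on the right to the ring carbon C5, which holds O3 and the double bond to C9.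

Either member's reaction energy is a difference between the separate, relaxed molecules of the two sides: right-hand side less left-hand side; the four reaction energies are electronic energies, computed for the gas phase; lower means more negative or less positive, and a lower member is named only where the two differ by more than 1.0 kcal/mol; the structures of reactants and products were optimised once, at B3LYP-D3(BJ)/def2-SVP, and both levels use them.

At B3LYP-D3(BJ)/def2-SVP, -51.5 kcal/mol is computed as the reaction energy of the methoxy member, -52.3 kcal/mol as that of the ethoxy member; the two differ by 0.8 kcal/mol: too close to call.

Taken at ωB97M-V/def2-TZVP, the reaction energy is -55.5 kcal/mol in the methoxy member's case and -56.9 kcal/mol in the ethoxy member's; the ethoxy member's reaction energy is the lower of the two, by 1.4 kcal/mol.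

On paper, the ethoxy member's reaction forwards and the methoxy member's backwards add up to an exchange, whose energy is the ethoxy member's reaction energy less the methoxy member's.

Between B3LYP-D3(BJ)/def2-SVP and ωB97M-V/def2-TZVP the shifts in reaction energy are -4.0 kcal/mol for the methoxy member, -4.6 kcal/mol for the ethoxy member: the difference goes from -0.8 kcal/mol to -1.4 kcal/mol, a change of 0.6 kcal/mol.

In this class, where 474 pairs of 451 reactions are counted, a pair's difference changes by a median of 0.7 kcal/mol, against 1.0 kcal/mol for a reaction energy alone, both as sizes; in eight pairs out of ten the change is 1.9 kcal/mol or less; 310 pairs can be ranked at B3LYP-D3(BJ)/def2-SVP, and at ωB97M-V/def2-TZVP the ranking is unchanged in 280, reversed in 1 and lost, as too close, in 29; this pair was itself counted for the class.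

If a pair is a new one of this class, the difference at B3LYP-D3(BJ)/def2-SVP serves as the estimate at ωB97M-V/def2-TZVP, to within 1.9 kcal/mol eight times out of ten; the lower member stays the lower in 280 of 310 pairs that can be ranked; for a single reaction energy the median shift is 1.0 kcal/mol: above a difference's 0.7 kcal/mol, yet under twice that; the 1.9 kcal/mol reflects how the differences scatter, not how accurate either level is.

In this pair the difference changes by 0.6 kcal/mol, within the rule's 1.9 kcal/mol; no ranking can be given at B3LYP-D3(BJ)/def2-SVP; at ωB97M-V/def2-TZVP the ethoxy member is the lower.

How often such an estimate holds was counted on some computed cases of the class; for further cases it may hold less often.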